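Which bonds change in the step `Cl[C:4]([CH:9]=[CH2:1])=[CH2:3].CNC(=O)[CH:5]=[CH2:2]>>CNC(=O)[C@@H:5]1[CH2:3][C:4](Cl)=[CH:9][CH2:1][CH2:2]1`, and how is its barrier to be read for a further step of its class?

The step drawn here, read from left to right, is a Diels-Alder reaction.

The ring of atoms in which the bonds change has six members at the saddle point, C1, C9, C4, C3, C5 and C2 in that sequence, and the shape there is endo, with the amide carbonyl group s-cis to the reacting double bond C2-C5. The first molecule, `[CH2:1]=[CH:9][C:4](=[CH2:3])Cl`, is the diene: C1 and C3 are its methylene ends, C9 bears one hydrogen, and C4 bears the chlorine. The second, `[CH2:2]=[CH:5]C(=O)NC`, is the dienophile: C2 is its methylene end, and C5 bears one hydrogen and the methylcarbamoyl group, joined through the carbonyl carbon. Two bonds form, C1-C2 and C3-C5. In the same step C1-C9, C4-C3 and C2-C5 each drop to a single bond, and C9-C4 rises to a double bond. The product, `CNC(=O)[C@H:5]1[CH2:2][CH2:1][CH:9]=[C:4](Cl)[CH2:3]1`, holds a new six-membered carbon ring, in which C5 is now a stereocentre bearing the methylcarbamoyl group and C4 is a vinylic carbon bearing the chlorine.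

One level throughout, B3LYP-D3(BJ)/def2-SVP, geometries and harmonic frequencies included; 298.15 K, ideal gases at 1 atm each; in this class two molecules meet at the saddle point; each barrier is taken from the separated molecules. Three terms lead from the electronic barrier to the free energy of activation: zero-point energy, thermal enthalpy, and minus the temperature times the entropy, each as a change. The electronic barrier of this step, 11.0 kcal/mol, becomes 26.1 kcal/mol in free energy: the correction amounts to +15.1 kcal/mol. Taken alone the entropy term amounts to +14.2 kcal/mol; joining two freely moving molecules into one unit at the saddle point trades translation and rotation for vibration. Over 3,917 counted steps of the class: a median correction of +15.0 kcal/mol, +14.2 kcal/mol to +15.8 kcal/mol for four in five; this step's correction lies inside that range. With 15.0 kcal/mol added, the electronic barrier met the barrier in free energy within 0.8 kcal/mol in at least four of five counted steps; the same serves for a further step of the class. This step's own sum, 26.0 kcal/mol, misses the computed 26.1 kcal/mol by 0.1 kcal/mol: inside the margin.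

How often such an estimate holds was counted on some computed cases of the class; for further cases it may hold less often.

With the geometries unchanged, a better level, ωB97M-V/def2-TZVP, gives this step an electronic barrier of 18.0 kcal/mol.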